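Student: Which atoms change in this step, and what can its calculated numbers tell me about a further step like it?

Tutor: Let us read the drawing from left to right: `C[B@@H-:6](C1OCCO1)[N+:5](C)=[CH2:4]>>C[B:6](C1OCCO1)[N:5](C)[CH3:4]`. On the left, B6 carries four groups: a methyl group, the hydrogen H6, N5, and a five-membered ring with two oxygen atoms, joined to boron through the ring carbon that lies between those oxygens. N5 carries a methyl group besides B6, and a double bond joins it to C4, a methylene end. The formal charges on that side are minus on B6 and plus on N5. As drawn, from left to right, this step is a hydride shift from boron to carbon in the Lewis adduct of a borane and an imine. The step starts from the Lewis adduct of the borane and the imine, and the B-N bond stays; the saddle point and the path are computed here for that adduct alone, in the gas phase.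

Now the right-hand side, a neutral molecule. H6-C4 is the new bond, and B6-H6 is lost: H6 passes from B6 to C4. C4-N5 drops to a single bond. C4 bears three hydrogens there and is a methyl group, and N5 carries two methyl groups and B6. B6 has three partners on this side: its methyl group, the ring carbon and N5. Neither B6 nor N5 bears a formal charge in the product.

All energies are electronic energies in the gas phase; by reaction energy is meant the difference between the reactant and the product, each at its lowest located minimum; both levels are run on one set of geometries, from B3LYP-D3(BJ)/def2-SVP. This step's reaction energy reads -26.7 kcal/mol at B3LYP-D3(BJ)/def2-SVP and -25.8 kcal/mol at B3LYP-D3(BJ)/def2-TZVP; that is a shift of +0.9 kcal/mol. For this class (90 counted steps), shifts run from +0.9 kcal/mol to +1.6 kcal/mol in eight cases of ten, with a median of +1.3 kcal/mol; this step is among those counted and lies at the lower end of that span. For a further step of this class, the class's rule gives that step's reaction energy at B3LYP-D3(BJ)/def2-TZVP as the one at B3LYP-D3(BJ)/def2-SVP plus 1.3 kcal/mol, allowing 0.4 kcal/mol, that span's farthest reach from its median; it is the shift's spread that the margin measures: how near either level comes to the true value is another matter. Applied to this step, the rule turns -26.7 kcal/mol into -25.4 kcal/mol (plus 1.3 kcal/mol), against -25.8 kcal/mol at B3LYP-D3(BJ)/def2-TZVP; the difference, 0.4 kcal/mol, is inside the margin.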